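Start with the groups on the reacting atoms in `COC(=O)[N-:1]/[N+:3](C)=[N:8]/C.C/[CH:2]=[CH:7]\C>>COC(=O)[N:1]1[N:3](C)[N:8](C)[C@H:2](C)[C@@H:7]1C`. What stands on the left? A chain of three nitrogens: N1, N3 and N8. N1 is one end of the chain; it bears the methoxycarbonyl group and the formal negative charge. N3 is the middle nitrogen, with a methyl group and the formal positive charge. N8 is the other end, with a methyl group of its own, and a double bond joins it to N3.

And the partner? In `C/[CH:2]=[CH:7]\C`, a double bond joins C2 and C7. Each of these carbons bears one methyl group and one hydrogen, and the two methyl groups stand cis as drawn. C2 and C7 carry the same groups, so only their labels tell them apart.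

Which atom ends up on which? Read across the arrow. N8-C2 forms, and N1-C7 forms, so two new bonds arise in this one step, one at each end of the nitrogen chain. N8-N3 drops to a single bond, and so does C2-C7.

What do you get? The product is `COC(=O)[N:1]1[C@@H:7](C)[C@@H:2](C)[N:8](C)[N:3]1C`, with a ring of five atoms: N1, N3, N8, C2 and C7. You can walk around it and find every substituent still in its place: the methoxycarbonyl group on N1, a methyl group on N3 and on N8, and a methyl group and a hydrogen on each of C2 and C7. No atom in this product bears a formal charge.

At the saddle point the reacting atoms form a ring of five atoms, and the shape is endo. How high is this step?

Each number in a solvent rests on single points at the gas-phase geometries, in electronic energy at B3LYP-D3(BJ)/def2-SVP, and is set against the gas phase; the barrier is counted from the complex of the two partners; up to 0.5 kcal/mol counts as about the same. For this endo saddle point the calculation finds a barrier of 15.0 kcal/mol in the gas phase.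

In acetonitrile the conductor-like model raises the barrier by 0.7 kcal/mol and SMD raises it by 0.4 kcal/mol: the second counts as about the same as in the gas phase.

In toluene the conductor-like model raises the barrier by 0.4 kcal/mol and SMD lowers it by 0.2 kcal/mol: both count as about the same as in the gas phase.

Between the two solvents in the conductor-like model the barrier differs by 0.3 kcal/mol, which counts as about the same.

Charges are IAO charges.

The labelled atoms are the three nitrogens N1, N3 and N8 of the chain and the two alkene carbons C2 and C7; at them N8-C2 and N1-C7 form, N8-N3 and C2-C7 drop to single bonds, and N3-N1 is drawn as a single bond on both sides of the arrow.

Signs aside, the labelled atoms bear 0.34 e less charge at the transition state than at the reactant end of the path.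

Of every 100 steps computed alike whose labelled atoms bear over 0.10 e less charge, signs aside, at the transition state, acetonitrile in the conductor-like model lowers the barrier in 31, leaves it about the same in 36 and raises it in 33: this step is one of the 33 with the higher barrier; in SMD acetonitrile leaves this step's barrier about the same.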